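`CC[CH2:6][NH:7][CH:2]=[O:5]`

C6-O5 forms and C6-N7 breaks in `CC[CH2:6][NH:7][CH:2]=[O:5]>>[H]/[N:7]=[CH:2]/[O:5][CH2:6]CC`. A carbon-oxygen bond forms, a carbon-nitrogen bond breaks, a carbon-nitrogen single bond becomes a double bond and a carbon-oxygen double bond becomes a single bond: this step and the other members of its class, steps that start from one molecule, taken from two public data sets and computed anew, share this pattern of bonds. The class takes in which changing bonds share an atom and leaves out all else in a structure; in size the members go up to 10 non-hydrogen atoms. The reactant is a formamide whose nitrogen bears a propyl group, a neutral open chain with no ring. C2 is the formyl carbon: it bears one hydrogen, a double bond to O5 and a single bond to N7. O5 is bonded to C2 alone and carries no hydrogen. N7 bears one hydrogen and links C2 to C6. C6 is the methylene end of the propyl group; beside its two hydrogens it bears an ethyl group, whose two carbons stand outside the reacting atoms. The propyl group passes from N7 to O5, and at the saddle point C6, N7, C2 and O5 form a ring of four atoms. The product is propyl formimidate. New in it are C6-O5, which gives O5 the propyl group, and the double bond between N7 and C2. N7 now bears its hydrogen and C2 alone, and C2 bears its hydrogen, the double bond to N7 and a single bond to O5. Electronic energies in the gas phase, barriers from the minimum at the reactant end of the path; both levels on geometries from B3LYP-D3(BJ)/def2-SVP. -3.6 kcal/mol: by so much this step's barrier moves from M06-2X/def2-TZVP, 75.8 kcal/mol, to ωB97M-V/def2-TZVP, 72.2 kcal/mol. For that change the class's median is -2.3 kcal/mol over 122 steps computed alike; eight of ten lie between -3.6 kcal/mol and -1.6 kcal/mol; this step lies at the lower edge of that span. A next step of this class computed alike: its barrier at M06-2X/def2-TZVP plus the class's median, give or take 1.3 kcal/mol, is what to expect at ωB97M-V/def2-TZVP: it held in eight of ten or more of these steps. Taken as it is, this step's barrier at M06-2X/def2-TZVP misses the one at ωB97M-V/def2-TZVP by 3.6 kcal/mol; with the median added it reads 73.5 kcal/mol and misses by 1.3 kcal/mol: within the allowance. This step belongs to the 122 steps counted.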